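In `C=C[C:4]#[N+:8][O-:7].CCN(C)[C:2]#[N:5]>>C=C[c:4]1[n:8][o:7][c:2](N(C)CC)[n:5]1`, C4 of the nitrile oxide carries a vinyl group, and C2 of the nitrile carries an amino nitrogen with one methyl and one ethyl group. As drawn, from left to right, this step is a 1,3-dipolar cycloaddition of a nitrile oxide to a nitrile. On the left stand two separate molecules. The nitrile oxide has a chain of C4, N8 and O7, with a triple bond between C4 and N8, a formal positive charge on N8 and a formal negative charge on O7. In the nitrile, C2 is triple-bonded to N5, and N5 carries no further group. On the right stands one neutral molecule, an oxadiazole, whose five-membered ring runs through C4, N8, O7, C2 and N5. Two bonds are new on this side: C4-N5 forms between the carbon of the nitrile oxide and the nitrogen of the nitrile, and O7-C2 forms between the oxygen of the nitrile oxide and the carbon of the nitrile. No atom leaves its partner, and no bond is drawn as gone. C4-N8 and N5-C2, each triple on the left, are each drawn as a double bond in the ring. N8 and O7 bear no formal charge in the product. Electronic energies in the gas phase are used throughout; one set of geometries, optimised at B3LYP-D3(BJ)/def2-SVP, serves both levels; each reaction energy is taken between the separate, relaxed molecules of the two sides. At B3LYP-D3(BJ)/def2-SVP this step's reaction energy is -64.9 kcal/mol; at B3LYP-D3(BJ)/def2-TZVP it is -58.4 kcal/mol, a shift of +6.5 kcal/mol. For this class (66 counted steps), the shift has its median at +5.7 kcal/mol; +4.7 kcal/mol to +6.2 kcal/mol holds eight of ten; among those counted, this step lies over that span. Given a further step of the class, the reaction energy at B3LYP-D3(BJ)/def2-TZVP is estimated as the one at B3LYP-D3(BJ)/def2-SVP plus 5.7 kcal/mol, give or take 1.0 kcal/mol, that span's farthest reach from its median; such a margin covers the move from one level to the other and says nothing of the error left at the second. Applied to this step, the rule turns -64.9 kcal/mol into -59.2 kcal/mol (plus 5.7 kcal/mol); at B3LYP-D3(BJ)/def2-TZVP the calculation gives -58.4 kcal/mol, 0.8 kcal/mol away, inside the margin; since the margin is the span's longer side, a step beyond the end nearer the median can still lie inside it. With the geometries unchanged, a better level, ωB97M-V/def2-TZVP, gives this step a reaction energy of -69.9 kcal/mol.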